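For `CN(C)/[C:8](C)=[N:3]/[C:2](=[O:5])[NH:9]O>>CN(C)[C:8](C)([N:3]=[C:2]=[O:5])[NH:9]O`, which bonds change, how high is the barrier, and what margin do I keep for a further step of its class?

N9-C8 has to be made and N9-C2 has to be broken. The bonds that change in this step: a carbon-nitrogen bond forms, a carbon-nitrogen bond breaks, a carbon-nitrogen single bond becomes a double bond and a carbon-nitrogen double bond becomes a single bond; the members of its class, steps that start from one molecule, drawn from a public data set and recomputed here, share this pattern. Of a structure only the changing bonds, and which of them have an atom in common, decide on membership; 10 non-hydrogen atoms is the largest member's size.

Take the reactant, a single neutral open-chain molecule, and read it from C8. C8 carries a methyl group and a dimethylamino group, and a double bond joins it to N3. N3 bears no hydrogen, and its other neighbour is the carbonyl carbon C2. C2 holds O5 by a double bond and N9 by a single bond. N9 carries one hydrogen and a hydroxyl group. In the drawing, the path from N9 to C8 runs over three bonds: N9-C2, C2-N3 and C8-N3. C8-N3 drops to a single bond and C2-N3 rises to a double bond, in the same step in which N9-C8 forms and N9-C2 breaks. At the saddle point, N9, C8, N3 and C2 form a ring of four atoms, and O5 lies outside it. The product is again one neutral molecule, and what is new in it stands at two carbons. C8 now has four single bonds: to the methyl carbon, the dimethylamino nitrogen, N3 and N9. C2 now has two neighbours, N3 and O5, each by a double bond, and these three atoms form an isocyanate group on C8.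

The two barriers told here count from the minimum at the reactant end of the path; in this class one molecule passes through the saddle point; all at B3LYP-D3(BJ)/def2-SVP in the gas phase, the geometries and harmonic frequencies too. The zero-point energy is the vibrational energy left at absolute zero; the saddle point's share less the starting point's is added to the electronic barrier. With zero-point energy the barrier of this step reads 39.0 kcal/mol, in electronic energy 39.9 kcal/mol: they differ by the correction, -0.9 kcal/mol. -1.6 kcal/mol is the median correction over 99 of the class's steps, and -2.5 kcal/mol to -0.8 kcal/mol holds four in five of them; the step told here lies inside that range. A margin of 0.9 kcal/mol around the electronic barrier less 1.6 kcal/mol took in at least four in five of these steps: keep it for a further step. Checked on this step itself: 38.3 kcal/mol from the rule, 39.0 kcal/mol from the calculation, a distance of 0.7 kcal/mol, inside the margin.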